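The bonds to be made in `[CH:1]#[N+:2][CH2-:8].C[C:6](C(F)(F)F)=[CH2:7]>>C[C@:6]1(C(F)(F)F)[CH:1]=[N:2][CH2:8][CH2:7]1` are C1-C6 and C8-C7, both new carbon-carbon single bonds, and the list of bonds that break outright is empty.

The step drawn here, read from left to right, is a 1,3-dipolar cycloaddition of a nitrile ylide to an alkene.

The nitrile ylide `[CH:1]#[N+:2][CH2-:8]` is a chain of three heavy atoms. C1 carries one hydrogen and is joined to N2 by a triple bond. N2 bears the formal positive charge and carries no hydrogen. C8, the methylene end of the chain, bears the formal negative charge and is joined to N2 by a bond drawn single. The two ends of this chain, C1 and C8, are the atoms that take up new bonds, and N2 takes up none.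

The alkene `C[C:6](C(F)(F)F)=[CH2:7]` has two unlike ends. C7 is a terminal methylene carbon with two hydrogens. C6 carries no hydrogen: it bears a methyl group and a trifluoromethyl group, and its double bond runs to C7.

The drawn pairing joins C1 to C6 and C8 to C7. The carbon of the ylide that bears one hydrogen thus goes to the substituted end of the alkene, and the methylene end of the ylide goes to the methylene end of the alkene.

Following the connections in the product `C[C@:6]1(C(F)(F)F)[CH:1]=[N:2][CH2:8][CH2:7]1`, C1 is joined to C6, C6 to C7, C7 to C8, C8 to N2, and N2 to C1, so a five-membered ring closes, built from three atoms of the ylide and two of the alkene. In that ring C6-C7 drops to a single bond. The triple bond between C1 and N2 of the drawn ylide appears in the product as a double bond, which makes the ring a cyclic imine with C1 as its imine carbon, still carrying its one hydrogen. N2-C8 is drawn single on both sides. The formal charges of the ylide are absent from the product, which is neutral. C7 and C8 stand side by side in the ring as two methylene carbons. C6 is now a quaternary stereocentre, drawn in one configuration, while both starting molecules have no stereocentre. All non-hydrogen substituents of the four carbons that take up new bonds stand on C6: the methyl group and the trifluoromethyl group.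

Counted from the complex of the two partners, the energies are electronic, at B3LYP-D3(BJ)/def2-SVP in the gas phase; how far a bond has come is measured by the share made of its change in Wiberg bond order from end to end of the path. 7.6 kcal/mol is the barrier, -65.8 kcal/mol the reaction energy. At the saddle point C1-C6 measures 2.44 Å (bond order 0.21) and C8-C7 measures 2.48 Å (bond order 0.24). 23%: so far, on the mean, the two forming bonds have come at the saddle point; over 166 steps of the class, computed alike, the median is 23%, and the middle eight tenths run from 17% to 27%: this step lies inside that span. Halved at the median of their reaction energies, -61.9 kcal/mol, these steps show a median of 22% at the saddle points of the more downhill half and of 24% in the other half: in this class the bonds have come less far at the saddle points of the more downhill steps; this step is of the more downhill half. Three classes computed alike, in the order of their median reaction energies, each with that median and with the median of how far the bonds have come at its saddle points: this step's own class, 166 steps: -61.9 kcal/mol, 23%; 2,117 steps of the kind a Claisen-type [3,3]-sigmatropic rearrangement of an allyl vinyl or allyl aryl ether, sulfide or amine: -16.3 kcal/mol, 44%; 128 steps of the kind a loss of dihydrogen from a five-membered ring (a 1,4-elimination across the ring): +10.1 kcal/mol, 47%. For steps of this kind the more reliable ωB97M-V/def2-TZVP puts the reaction energy about 8 kcal/mol lower than B3LYP-D3(BJ)/def2-SVP does, which would make it about -74 kcal/mol for this step. At ωB97M-V/def2-TZVP the median reaction energy for this step's class would be about -70 kcal/mol in place of -61.9 kcal/mol.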